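`N#Cc1ccc([CH2:7]/[CH:2]=[CH:3]\[CH:10]=[CH:4]/[CH:8]=[CH2:9])cc1`

C7 is a methylene carbon with a benzene ring on it, and that ring carries a cyano group at the para position. C7 is also joined to C2, one end of a chain of three double bonds, and the other end of that chain is the methylene carbon C9. The step as drawn is `N#Cc1ccc([CH2:7]/[CH:2]=[CH:3]\[CH:10]=[CH:4]/[CH:8]=[CH2:9])cc1>>N#Cc1ccc(/[CH:7]=[CH:2]/[CH:3]=[CH:10]\[CH:4]=[CH:8]/[CH3:9])cc1`.

What changes along the chain? As drawn, from left to right, this step is a [1,7]-sigmatropic hydrogen shift. The H7-C7 bond breaks and the H7-C9 bond forms. Each of C7-C2, C3-C10 and C4-C8 rises to a double bond, and each of C2-C3, C10-C4 and C8-C9 drops to a single bond.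

What should the structures lead one to expect? The forecaster pictured a single concerted shift. The forecaster reasoned that the aryl ring on C7 could delocalise partial radical or charge character at the transition state. It expected this to lower the barrier somewhat. The forecaster expected the step to run downhill. It reasoned that the new triene would be conjugated with the ring. It also reasoned that the terminal alkene would become an internal one bearing a methyl group, and that this would be stabilising.

How high is the barrier? The count needs a convention: the level is ωB97M-V/def2-TZVP//B3LYP-D3(BJ)/def2-SVP in the gas phase and the energies are given in electronic energy, unless something else is named; a barrier is counted from the reactant at its lowest located minimum. The calculation gives a barrier of 24.9 kcal/mol in electronic energy above the reactant at its lowest located minimum at ωB97M-V/def2-TZVP//B3LYP-D3(BJ)/def2-SVP in the gas phase. The blind forecast of 19.0 kcal/mol for the barrier in electronic energy above the reactant at its lowest located minimum at ωB97M-V/def2-TZVP//B3LYP-D3(BJ)/def2-SVP in the gas phase was 5.9 kcal/mol too low.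

From where else can the climb be counted? The path has a starting point of its own. From it the saddle point stands at a barrier of 19.7 kcal/mol in electronic energy above the minimum at the reactant end of the path at ωB97M-V/def2-TZVP//B3LYP-D3(BJ)/def2-SVP in the gas phase.

What does the choice of level do, with the geometries kept? The barrier in electronic energy above the reactant at its lowest located minimum in the gas phase, always with the saddle point and the minima on both sides as optimised at B3LYP-D3(BJ)/def2-SVP, comes to 17.9 kcal/mol at B3LYP-D3(BJ)/def2-SVP, 20.1 kcal/mol at B3LYP-D3(BJ)/def2-TZVP, 22.1 kcal/mol at M06-2X/6-31G(d), 22.8 kcal/mol at ωB97X-D/def2-TZVP and 24.9 kcal/mol at ωB97M-V/def2-TZVP. Set against the level of the geometry, in electronic energy in the gas phase, the change from B3LYP-D3(BJ)/def2-SVP to B3LYP-D3(BJ)/def2-TZVP//B3LYP-D3(BJ)/def2-SVP raises the barrier, counted from the reactant at its lowest located minimum, by 2.1 kcal/mol. Next, in electronic energy in the gas phase, the change from B3LYP-D3(BJ)/def2-SVP to M06-2X/6-31G(d)//B3LYP-D3(BJ)/def2-SVP raises the barrier, counted from the reactant at its lowest located minimum, by 4.2 kcal/mol. And in electronic energy in the gas phase, the change from B3LYP-D3(BJ)/def2-SVP to ωB97X-D/def2-TZVP//B3LYP-D3(BJ)/def2-SVP raises the barrier, counted from the reactant at its lowest located minimum, by 4.8 kcal/mol.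

What does the medium do? Two solvents come in here, each with two continuum models. Going from the gas phase to a conductor-like polarizable continuum model of acetonitrile at B3LYP-D3(BJ)/def2-SVP, in electronic energy, moves the barrier, counted from the reactant at its lowest located minimum, by 0.6 kcal/mol, which counts as about the same. With the second model, going from the gas phase to the SMD (solvation model based on density) continuum model of acetonitrile at B3LYP-D3(BJ)/def2-SVP, in electronic energy, moves the barrier, counted from the reactant at its lowest located minimum, by 0.5 kcal/mol, which counts as about the same. Turning to the other solvent, going from the gas phase to a conductor-like polarizable continuum model of toluene at B3LYP-D3(BJ)/def2-SVP, in electronic energy, moves the barrier, counted from the reactant at its lowest located minimum, by 0.4 kcal/mol, which counts as about the same. Its second model completes the set: going from the gas phase to the SMD (solvation model based on density) continuum model of toluene at B3LYP-D3(BJ)/def2-SVP, in electronic energy, moves the barrier, counted from the reactant at its lowest located minimum, by 0.1 kcal/mol, which counts as about the same.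

Where does the step lead? The path closes on a reaction energy in electronic energy between the minima at the two ends of the path at ωB97M-V/def2-TZVP//B3LYP-D3(BJ)/def2-SVP in the gas phase that comes to -4.8 kcal/mol. The geometry's level gives a reaction energy in electronic energy between the minima at the two ends of the path at B3LYP-D3(BJ)/def2-SVP in the gas phase that comes to -7.9 kcal/mol. The two sides give a reaction energy in electronic energy between the separate, relaxed molecules of the two sides at ωB97M-V/def2-TZVP//B3LYP-D3(BJ)/def2-SVP in the gas phase that comes to -4.7 kcal/mol. The blind forecast of -7.0 kcal/mol for the reaction energy in electronic energy between the separate, relaxed molecules of the two sides at ωB97M-V/def2-TZVP//B3LYP-D3(BJ)/def2-SVP in the gas phase was 2.3 kcal/mol too low.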